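`CCC[C@H:7]([CH3:8])[O:4][C:1](SC)=[S:6]>>CCC[CH:7]=[CH2:8].CS[C:1](=[O:4])[SH:6]`

`CS[C:1](=[S:6])[O:4][C@H:7](C#N)[CH3:8]>>CS[C:1]([SH:6])=[O:4].N#C[CH:7]=[CH2:8]`

As drawn, from left to right, either reaction is a Chugaev elimination.

Both reactions start from the same frame: a xanthate ester in which C1 carries a methylthio group, a double bond to S6 and a single bond to O4. O4 is bonded to the secondary carbon C7, and C7 bears the methyl carbon C8, one of whose hydrogens is H8. In both reactions, H8-S6 forms, while H8-C8 and C7-O4 break. C8-C7 rises to a double bond, O4-C1 rises to a double bond, and C1-S6 drops to a single bond. At the transition state, H8, C8, C7, O4, C1 and S6 form a ring of six atoms. The one change lies in the group on O4. In the 2-pentyl member, C7 carries a propyl chain; in the 1-cyanoethyl member, a cyano group stands in its place. This substituent sits directly on C7, an atom whose bond to O4 breaks, and next to C8. Both members give the same sulfur product, a dithiocarbonate with the former H8 on S6. The alkene is pentene from the 2-pentyl member and acrylonitrile from the 1-cyanoethyl member.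

One set of geometries, from B3LYP-D3(BJ)/def2-SVP, serves both kinds of energy, and the harmonic frequencies come from there too; all barriers here come from one level, B3LYP-D3(BJ)/def2-SVP, in the gas phase; either member's barrier starts from the reactant at its lowest located minimum; which barrier is the lower is said only for gaps over 1.0 kcal/mol; zero-point-corrected means that the zero-point energy of the harmonic vibrations is added to the electronic energy. The barriers in electronic energy are 37.1 kcal/mol for the 2-pentyl member and 35.1 kcal/mol for the 1-cyanoethyl member; between the two lies a gap of 2.0 kcal/mol, the 1-cyanoethyl member being the lower. The 2-pentyl member's barrier stands at 33.2 kcal/mol and the 1-cyanoethyl member's at 31.5 kcal/mol in the zero-point-corrected energy, a gap of 1.7 kcal/mol with the 1-cyanoethyl member as the lower. Going from electronic energy to the zero-point-corrected energy, the barrier of the 2-pentyl member moves by -3.9 kcal/mol, that of the 1-cyanoethyl member by -3.6 kcal/mol; the 1-cyanoethyl member's barrier less the 2-pentyl member's makes a gap of -2.0 kcal/mol before the change and of -1.7 kcal/mol after, a move of 0.3 kcal/mol. Among 75 counted pairs that 92 reactions of the class form, a gap moves by 0.3 kcal/mol in the median where a barrier moves by 4.6 kcal/mol (sizes alone), and by 0.6 kcal/mol or less in eight pairs of ten; the order that is called in electronic energy, in 56 pairs, stands in the zero-point-corrected energy in 53, is turned round in none and is too close to call in 3; this pair is one of those counted. When a further pair of the class is taken up, what the gap is in electronic energy serves as the estimate in the zero-point-corrected energy, and eight of ten stay within 0.6 kcal/mol of that; a single barrier is another matter: its median move, 4.6 kcal/mol, is at least twice the gap's, 0.3 kcal/mol; these numbers leave aside how near the harmonic treatment comes to the truth. With 0.3 kcal/mol, the move of this pair's gap lies within the allowance of 0.6 kcal/mol; the 1-cyanoethyl member has the lower barrier in electronic energy and in the zero-point-corrected energy alike: the order holds.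

How often such an estimate holds was counted on some computed cases of the class; for further cases it may hold less often.

Outside that comparison, on the same geometries, the more reliable ωB97M-V/def2-TZVP gives electronic barriers of 43.5 kcal/mol for the 2-pentyl member and 44.0 kcal/mol for the 1-cyanoethyl member. By those values the two barriers are too close to rank. With zero-point energy, by the same corrections as above, they become 39.6 kcal/mol for the 2-pentyl member and 40.4 kcal/mol for the 1-cyanoethyl member, so there the two barriers are too close to rank.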